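`FC(F)(F)O[c:6]1nc[cH:7][n:9][n:2]1.O=[N+]([O-])c1cccc([C:4]#[CH:1])c1`

Two carbon-carbon bonds have to be made, C6-C1 and C7-C4, and two ring bonds have to be broken, C6-N2 and N9-C7, in `FC(F)(F)O[c:6]1nc[cH:7][n:9][n:2]1.O=[N+]([O-])c1cccc([C:4]#[CH:1])c1>>O=[N+]([O-])c1cccc(-[c:4]2[cH:7]cn[c:6](OC(F)(F)F)[cH:1]2)c1.[N:9]#[N:2]`. The six-membered ring of `FC(F)(F)O[c:6]1nc[cH:7][n:9][n:2]1` carries the trifluoromethoxy group on C6, and C7, which bears a hydrogen, stands opposite C6 across that ring. N2 and N9 are neighbours in the ring, with N2 bonded to C6 and N9 bonded to C7. The alkyne `[CH:1]#[C:4]c1cccc([N+](=O)[O-])c1` brings C1, which bears a hydrogen, and C4, which bears the ring with the nitro group. In the product `O=[N+]([O-])c1cccc(-[c:4]2[cH:7]cn[c:6](OC(F)(F)F)[cH:1]2)c1`, C1 and C4 are members of a new six-membered ring, and N2 and N9 leave as dinitrogen, `N#N`.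

The saddle point and the minima on both sides were optimised at B3LYP-D3(BJ)/def2-SVP, and every other level here is a single point on those geometries. The step drawn here, read from left to right, is a Diels-Alder reaction of a triazine or pyridazine with an alkyne in which dinitrogen leaves in the same kinetic step. From the saddle point the path followed at this level leads down to the aromatic ring and dinitrogen and passes the bicyclic adduct's geometry without stopping at a minimum.

Two questions stand open. How high is the barrier of this step at each level, and how far do the numbers lie apart? To begin, unless something else is named, an energy here is an electronic energy at B3LYP-D3(BJ)/def2-SVP in the gas phase and a barrier is counted from the separated molecules. The geometry's own level assigns the step a 20.9 kcal/mol barrier in electronic energy above the separated molecules at B3LYP-D3(BJ)/def2-SVP in the gas phase. The first single point on the saddle point gives a 21.4 kcal/mol barrier in electronic energy above the separated molecules at M06-2X/6-31G(d)//B3LYP-D3(BJ)/def2-SVP in the gas phase. Keeping that functional on a second basis set brings a 25.4 kcal/mol barrier in electronic energy above the separated molecules at M06-2X/def2-TZVP//B3LYP-D3(BJ)/def2-SVP in the gas phase. Another functional gives a 20.4 kcal/mol barrier in electronic energy above the separated molecules at PBE0-D3(BJ)/def2-TZVP//B3LYP-D3(BJ)/def2-SVP in the gas phase. The final pair shares a third functional, and its first member gives a 24.1 kcal/mol barrier in electronic energy above the separated molecules at ωB97X-D/def2-SVP//B3LYP-D3(BJ)/def2-SVP in the gas phase. Its second member gives a 25.3 kcal/mol barrier in electronic energy above the separated molecules at ωB97X-D/6-311+G(d,p)//B3LYP-D3(BJ)/def2-SVP in the gas phase.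

What of the whole step, from the two reactants to the new ring and dinitrogen? The geometry's own level gives a reaction energy of -100.2 kcal/mol in electronic energy between the separate, relaxed molecules of the two sides at B3LYP-D3(BJ)/def2-SVP in the gas phase. The single points, taken in the same order, open with a reaction energy of -102.4 kcal/mol in electronic energy between the separate, relaxed molecules of the two sides at M06-2X/6-31G(d)//B3LYP-D3(BJ)/def2-SVP in the gas phase and a reaction energy of -101.4 kcal/mol in electronic energy between the separate, relaxed molecules of the two sides at M06-2X/def2-TZVP//B3LYP-D3(BJ)/def2-SVP in the gas phase. Next comes a reaction energy of -100.5 kcal/mol in electronic energy between the separate, relaxed molecules of the two sides at PBE0-D3(BJ)/def2-TZVP//B3LYP-D3(BJ)/def2-SVP in the gas phase. The final pair gives a reaction energy of -102.5 kcal/mol in electronic energy between the separate, relaxed molecules of the two sides at ωB97X-D/def2-SVP//B3LYP-D3(BJ)/def2-SVP in the gas phase and a reaction energy of -102.6 kcal/mol in electronic energy between the separate, relaxed molecules of the two sides at ωB97X-D/6-311+G(d,p)//B3LYP-D3(BJ)/def2-SVP in the gas phase.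

Now the barriers return, each set against the geometry's own level, in the same order of levels. With B3LYP-D3(BJ)/def2-SVP as the reference, M06-2X/6-31G(d)//B3LYP-D3(BJ)/def2-SVP moves the barrier, counted from the separated molecules, by no more than 0.5 kcal/mol, in electronic energy in the gas phase: the two values count as about the same. On the second basis set, with B3LYP-D3(BJ)/def2-SVP as the reference, M06-2X/def2-TZVP//B3LYP-D3(BJ)/def2-SVP gives a barrier, counted from the separated molecules, that is 4.5 kcal/mol higher, in electronic energy in the gas phase. For the next level, with B3LYP-D3(BJ)/def2-SVP as the reference, PBE0-D3(BJ)/def2-TZVP//B3LYP-D3(BJ)/def2-SVP moves the barrier, counted from the separated molecules, by no more than 0.5 kcal/mol, in electronic energy in the gas phase: the two values count as about the same. The final pair remains. With B3LYP-D3(BJ)/def2-SVP as the reference, ωB97X-D/def2-SVP//B3LYP-D3(BJ)/def2-SVP gives a barrier, counted from the separated molecules, that is 3.2 kcal/mol higher, in electronic energy in the gas phase. With B3LYP-D3(BJ)/def2-SVP as the reference, ωB97X-D/6-311+G(d,p)//B3LYP-D3(BJ)/def2-SVP gives a barrier, counted from the separated molecules, that is 4.4 kcal/mol higher, in electronic energy in the gas phase.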